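In the ester `C[C@H:8]([CH2:6][O:5][CH:9]=[O:7])C1CC1`, the reacting carbon C8 carries a methyl group, a cyclopropyl ring and the hydrogen H8, and it is a stereocentre as drawn. Its neighbour C6 is a methylene carbon bound to the oxygen O5 of a formate group, whose carbon C9 bears the carbonyl oxygen O7. The labelled step is `C[C@@H:8](C1CC1)[CH2:6][O:5][CH:9]=[O:7]>>C[C:8](C1CC1)=[CH2:6].[O:5]=[CH:9][OH:7]`. As drawn, from left to right, this step is an ester pyrolysis (syn elimination of an acid from a carboxylic or carbonic ester). The product side holds two molecules: the alkene `[CH2:6]=[C:8](C)C1CC1`, with the methyl group and the cyclopropyl ring on C8 and a terminal methylene at C6, and formic acid `[O:5]=[CH:9][OH:7]`. H8 passes from C8 to the carbonyl oxygen: H8-C8 breaks and the new bond H8-O7 forms. C6-O5 also breaks. C8-C6 rises to a double bond. O5-C9 rises to a double bond, and C9-O7 drops to a single bond. H8, C8, C6, O5, C9 and O7 form a ring of six atoms at the transition state. The alkene has no stereocentre at C8. Electronic energies in the gas phase are used throughout; only the level of the energy changes: the geometries are those of B3LYP-D3(BJ)/def2-SVP; reaction energies are differences between the separate, relaxed molecules of the two sides. This step's reaction energy is 18.7 kcal/mol at B3LYP-D3(BJ)/def2-SVP and 16.3 kcal/mol at ωB97M-V/def2-TZVP: the reaction energy shifts by -2.4 kcal/mol. For this class (220 counted steps), the same change of level shifts the reaction energy by -2.0 kcal/mol in the median, by -3.3 kcal/mol to -0.9 kcal/mol in eight of ten; this step, one of those counted, lies inside that span. Given a further step of the class, the class's rule gives its reaction energy at ωB97M-V/def2-TZVP as the one at B3LYP-D3(BJ)/def2-SVP less 2.0 kcal/mol, allowing 1.3 kcal/mol, that span's farthest reach from its median; what the margin covers is the shift's spread among the counted steps, not the error of either level. This step by the rule: 18.7 kcal/mol less 2.0 kcal/mol comes to 16.7 kcal/mol; the calculation at ωB97M-V/def2-TZVP has 16.3 kcal/mol; the difference, 0.4 kcal/mol, is inside the margin.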